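`Fc1ccc([C:1]#[N+:4][O-:2])cc1.FC(F)(F)[C:9]#[C:6]C(F)(F)F`

Five atoms make up the ring in which the bonds change: C1, N4 and O2 on one side, C6 and C9 on the other. Take nothing about that ring on trust and start from the drawing: `Fc1ccc([C:1]#[N+:4][O-:2])cc1.FC(F)(F)[C:9]#[C:6]C(F)(F)F>>Fc1ccc(-[c:1]2[n:4][o:2][c:6](C(F)(F)F)[c:9]2C(F)(F)F)cc1`.

The step drawn here, read from left to right, is a 1,3-dipolar cycloaddition of a nitrile oxide to an alkyne.

Check each partner in turn. In `Fc1ccc([C:1]#[N+:4][O-:2])cc1`, C1 carries the fluorophenyl ring and is triple-bonded to N4; N4 bears a formal plus charge, and O2, bonded to N4, bears a formal minus charge. In `FC(F)(F)[C:9]#[C:6]C(F)(F)F`, C9 and C6 are joined by a triple bond, and each of them carries a trifluoromethyl group. Now the other side of the arrow, `Fc1ccc(-[c:1]2[n:4][o:2][c:6](C(F)(F)F)[c:9]2C(F)(F)F)cc1`. Which carbon meets which? The labels settle that: C1 is bonded to C9, O2 is bonded to C6, and the ring runs C1, N4, O2, C6, C9. Check the count: three atoms from one partner and two from the other. Two bonds form, C1-C9 and O2-C6. N4-O2, C1-N4 and C9-C6 stand in the drawn ring as well, and each joins the same two atoms on both sides of the arrow. The fluorophenyl ring stays on C1, and the trifluoromethyl groups stay on C6 and C9.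

Distances and energies lie beyond a drawing, and they need two conventions. The level is B3LYP-D3(BJ)/def2-SVP in the gas phase, the energies are given in electronic energy and a barrier is counted from the complex of the two partners, unless something else is named. By bond order is meant the Wiberg bond order in the IAO basis, by charge the IAO charge.

How far apart are C1 and C9, and O2 and C6, at the opening of the stretch? At 3% of the stretch of the path in which the bonds change, the electronic energy at B3LYP-D3(BJ)/def2-SVP in the gas phase is 8.3 kcal/mol above the complex of the two partners, with C1-C9 at 2.62 Å (bond order 0.06), O2-C6 at 2.42 Å (0.08).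

What does it cost to get from the complex of the two partners to the top of the path? The climb comes out as a barrier of 11.6 kcal/mol at B3LYP-D3(BJ)/def2-SVP in the gas phase, in electronic energy, above the complex of the two partners. Beside it stands a barrier of 13.0 kcal/mol at ωB97M-V/def2-TZVP//B3LYP-D3(BJ)/def2-SVP in the gas phase, in electronic energy, above the complex of the two partners.

Where on the way does that transition state lie? 29% of the stretch of the path in which the bonds change lies before the transition state. And how does it look when judged by the bonds? Judged by how far the bond changes have come at the transition state, 19% on average (under 40% early, over 60% late), the transition state is early; the per cent of the stretch says where it lies on the way, which is another measure. The path has a single stage.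

What lengths and bond orders do C1-C9 and O2-C6 have at the close of the stretch? At 99% of the stretch of the path in which the bonds change, the electronic energy at B3LYP-D3(BJ)/def2-SVP in the gas phase is 52.7 kcal/mol below the complex of the two partners, with C1-C9 at 1.52 Å (bond order 1.14), O2-C6 at 1.40 Å (1.10). From the point at 99% of that stretch the energy has 24.9 kcal/mol yet to fall to the minimum at the product end of the path. The calculation gives a reaction energy of -77.6 kcal/mol at B3LYP-D3(BJ)/def2-SVP in the gas phase, in electronic energy, between the minima at the two ends of the path.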